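Six atoms carry every change in `C[C:7](=[CH2:4])[O:6][CH2:2]/[CH:8]=[CH:9]/C1CCC1`: C4, C7, O6, C2, C8 and C9, and at the saddle point they close into a ring of six atoms with a chair shape. C4-C9 forms and O6-C2 breaks. C7-O6 rises to a double bond and C2-C8 rises to a double bond, while C4-C7 drops to a single bond and C8-C9 drops to a single bond. The result is the ketone `[CH2:2]=[CH:8][C@@H:9]([CH2:4][C:7](C)=[O:6])C1CCC1`, with the cyclobutyl group on C9.

How high is the saddle point, and does the answer depend on the kind of energy in which it is quoted? A convention comes before any value: barriers are counted from the reactant at its lowest located minimum; unless something else is named they are given in electronic energy, in the gas phase, at ωB97M-V/def2-TZVP//B3LYP-D3(BJ)/def2-SVP.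

What is the bare climb? For this rearrangement the calculation finds a 31.6 kcal/mol barrier in electronic energy above the reactant at its lowest located minimum at ωB97M-V/def2-TZVP//B3LYP-D3(BJ)/def2-SVP in the gas phase.

What does zero-point energy do to it? Zero-point energy is the vibrational energy that a molecule keeps even in its lowest vibrational state. With this term included the saddle point stands at a 30.3 kcal/mol barrier in electronic energy with zero-point energy above the reactant at its lowest located minimum at ωB97M-V/def2-TZVP//B3LYP-D3(BJ)/def2-SVP in the gas phase.

What happens on the way to enthalpy? Here going from electronic energy to enthalpy at B3LYP-D3(BJ)/def2-SVP in the gas phase lowers the barrier, counted from the reactant at its lowest located minimum, by 1.7 kcal/mol. The computed result is a 29.9 kcal/mol barrier in enthalpy above the reactant at its lowest located minimum at ωB97M-V/def2-TZVP//B3LYP-D3(BJ)/def2-SVP in the gas phase.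

Where does the free energy come out when all vibrations are taken as harmonic? The same saddle point then has a 31.7 kcal/mol barrier in free energy (harmonic, 1 atm) above the reactant at its lowest located minimum at ωB97M-V/def2-TZVP//B3LYP-D3(BJ)/def2-SVP in the gas phase. Against the starting value, going from electronic energy to free energy (harmonic, 1 atm) at B3LYP-D3(BJ)/def2-SVP in the gas phase moves the barrier, counted from the reactant at its lowest located minimum, by 0.1 kcal/mol, which counts as about the same.

Does the standard state matter for a step with one reactant and one product? At the other standard state the optimised structures yield a 31.7 kcal/mol barrier in free energy (harmonic, 1 M) above the reactant at its lowest located minimum at ωB97M-V/def2-TZVP//B3LYP-D3(BJ)/def2-SVP in the gas phase.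

What remains is the handling of the low modes. Treated that way, the step shows a 31.0 kcal/mol barrier in free energy (low modes after Grimme, 1 atm) above the reactant at its lowest located minimum at ωB97M-V/def2-TZVP//B3LYP-D3(BJ)/def2-SVP in the gas phase.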